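`c1ccc(CC[C:8]#[CH:2])cc1.C1CO[BH:6]O1`

We have three bonds to deal with, C8-B6 and C2-H6 to make and B6-H6 to break, and we read them off this drawing: `c1ccc(CC[C:8]#[CH:2])cc1.C1CO[BH:6]O1>>c1ccc(CC[C:8](=[CH2:2])[B:6]2OCCO2)cc1`. Let us take the two partners in turn. The alkyne `[CH:2]#[C:8]CCc1ccccc1` has a phenyl ring at one end of a two-carbon chain. That chain ends at C8. C8 is joined by the triple bond to C2, and C2 is the end of the molecule and carries a hydrogen of its own. The other partner, `[BH:6]1OCCO1`, is a five-membered ring of one boron, two oxygens and two carbons. B6 is the ring's boron, and it carries H6 as its only atom outside the ring. The step drawn here, read from left to right, is a hydroboration of an alkyne by a free monomeric borane, boron and hydrogen adding to one side over four centres. On the right of the arrow, `[CH2:2]=[C:8](CCc1ccccc1)[B:6]1OCCO1` carries B6 on C8 and the former H6 on C2, and a double bond joins C8 to C2. The phenyl chain stays on C8, and the ring around B6 stays whole. C2 then holds two hydrogens, its own and the former H6. So four atoms take part in the change: C8, C2, B6 and H6.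

What we want from the calculation is a height and a place along the path. Two conventions go on the board. Energies are given in electronic energy at B3LYP-D3(BJ)/def2-SVP in the gas phase and a barrier is counted from the complex of the two partners, unless something else is named. The bond orders are of Wiberg's kind, in the IAO basis.

We watch B6, with its contacts to C8 and H6, and we watch C2 and H6. 4% of the way along the stretch of the path in which the bonds change, the electronic energy at B3LYP-D3(BJ)/def2-SVP in the gas phase lies 23.0 kcal/mol above the complex of the two partners; C8-B6 measures 2.36 Å (bond order 0.14), C2-H6 measures 2.31 Å (0.00), B6-H6 measures 1.20 Å (0.92).

How high does the path climb from the complex of the two partners to the transition state? The calculation finds a barrier that comes to 38.2 kcal/mol in electronic energy above the complex of the two partners at B3LYP-D3(BJ)/def2-SVP in the gas phase. Beside it stands a barrier that comes to 39.4 kcal/mol in electronic energy above the complex of the two partners at ωB97M-V/def2-TZVP//B3LYP-D3(BJ)/def2-SVP in the gas phase.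

Where does the transition state lie? 55% of the stretch of the path in which the bonds change lies before the transition state. How far have the bond changes come there? Judged by how far the bond changes have come at the transition state, 35% on average (under 40% early, over 60% late), the transition state is early; the per cent of the stretch says where it lies on the way, which is another measure. Of the two new bonds, C8-B6 and C2-H6, which has come further at the transition state? At the transition state, C8-B6 is further along than C2-H6. As for the course of the path, along the path the bonds change in one stage.

Back to C8, B6, C2 and H6 once more. 55% of the way along the stretch of the path in which the bonds change, the electronic energy at B3LYP-D3(BJ)/def2-SVP in the gas phase lies 38.2 kcal/mol above the complex of the two partners; C8-B6 measures 1.74 Å (bond order 0.54), C2-H6 measures 1.67 Å (0.19), B6-H6 measures 1.28 Å (0.64). From the point at 55% of that stretch the energy has 80.4 kcal/mol yet to fall to the minimum at the product end of the path. The calculation gives a reaction energy of -42.2 kcal/mol in electronic energy between the minima at the two ends of the path at B3LYP-D3(BJ)/def2-SVP in the gas phase.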